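Looking at `C=[C:6](O)[C:7](N)(O)[C-:4]=[NH2+:2]>>C=[C:6](O)/[C:4]([NH2:2])=[C:7](\N)O`, which bonds have to be made and broken, is it C4-C6 and C7-C6, and how high is the barrier of that step?

What changes in this step is this: a carbon-carbon bond forms, a carbon-carbon bond breaks, a carbon-carbon single bond becomes a double bond and a carbon-nitrogen double bond becomes a single bond; the class of this step holds steps that start from one molecule, taken from a public data set and computed anew, that share one pattern of such changes with it. In the steps of one class the same bonds change and the same ones share an atom; the members have at most 9 non-hydrogen atoms.

Good question, and the drawing answers its opening part, so let us take it atom by atom. C4-C6 is the new bond that has to be made and C7-C6 is the bond that has to be broken, with C6 as the atom they share. In the reactant, C6 carries a hydroxyl group and a methylene end joined to it by a double bond. C7 has four neighbours: C6, C4, an amino group and a hydroxyl group. C4 has two neighbours, C7 and N2, bears no hydrogen and carries the formal negative charge. N2 is double-bonded to C4, bears two hydrogens and carries the formal positive charge, so the molecule as a whole is neutral. In the same step, C4-N2 drops to a single bond and C7-C4 rises to a double bond. In the product, C4 bears C6, the amino group of N2 and the new double bond to C7, and both formal charges are gone. At the saddle point, C4, C6 and C7 form a ring of three atoms, and N2 lies outside it.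

In this class one molecule passes through the saddle point; its barriers here are measured from the minimum at the reactant end of the path, at B3LYP-D3(BJ)/def2-SVP, on that level's own geometries and harmonic frequencies, the gas ideal at 1 atm, 298.15 K. From electronic to Gibbs free energy a barrier adds three changes: zero-point energy, thermal enthalpy, and entropy times minus the temperature. This step's barrier: 26.3 kcal/mol in electronic energy, 24.4 kcal/mol in free energy; the correction is -1.9 kcal/mol. The class is counted over 114 steps: their median correction is -1.3 kcal/mol, and four in five of them fall between -2.2 kcal/mol and -0.5 kcal/mol; the step told here lies inside that range. To estimate a further step of this class, take 1.3 kcal/mol off its electronic barrier and expect to be within 0.9 kcal/mol, as for at least four in five counted steps. On this step the rule predicts 25.0 kcal/mol, the calculation finds 24.4 kcal/mol, 0.6 kcal/mol away, inside the margin.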